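The exam question asks where the transition state of the step below lies on its path and how high it stands. Read from the reactant end, the step is `C1CC1[CH2:1][OH:5].C/[CH:8]=[N:2]/C>>C1CC1[CH:1]=[O:5].C[CH2:8][NH:2]C`. The step drawn here, read from left to right, is an uncatalysed transfer of two hydrogens from an alcohol to an imine.

At the reactant end, the alcohol `[OH:5][CH2:1]C1CC1` and the imine `C/[CH:8]=[N:2]/C` are the two partners. The alcohol holds a ring of three carbon atoms. C1 stands outside that ring and is joined to one ring carbon, to O5 and to two hydrogens, of which H1 is the one that moves. O5 carries H5, and C1-O5 is a single bond here. The imine has no ring. C8 carries a methyl group and one hydrogen, N2 carries a methyl group, and C8-N2 is a double bond.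

Reading across the arrow gives the bookkeeping. H1-C1 breaks and H1-C8 forms, so H1 passes from carbon to carbon. O5-H5 breaks and H5-N2 forms, so H5 passes from oxygen to nitrogen. C1-O5 rises to a double bond in `O=CC1CC1`, and C8-N2 drops to a single bond in `CCNC`. That makes two bonds to break and two to form, with both moving hydrogens coming from the alcohol and both landing on the imine.

The path has a single stage. As for the conventions, the bond orders are of Wiberg's kind, in the IAO basis. In addition, barriers are counted from the complex of the two partners; unless something else is named they are given in electronic energy, in the gas phase, at B3LYP-D3(BJ)/def2-SVP.

Where does the transition state lie? The transition state comes at 46% of the stretch of the path in which the bonds change. The atoms to look at there are H1 with its neighbours C1 and C8, and H5 with its neighbours O5 and N2. 46% into the stretch of the path in which the bonds change, the electronic energy at B3LYP-D3(BJ)/def2-SVP in the gas phase stands at 31.5 kcal/mol above the complex of the two partners; H1-C8 is 1.54 Å long (bond order 0.32), H5-N2 is 1.15 Å long (0.59), H1-C1 is 1.27 Å long (0.60), O5-H5 is 1.36 Å long (0.30).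

How high does the path climb? The calculation gives a barrier in electronic energy above the complex of the two partners at B3LYP-D3(BJ)/def2-SVP in the gas phase that comes to 31.5 kcal/mol. Beside it stands a barrier in electronic energy above the complex of the two partners at ωB97M-V/def2-TZVP//B3LYP-D3(BJ)/def2-SVP in the gas phase that comes to 37.1 kcal/mol.

How far have the bond changes come at the transition state? Judged by how far the bond changes have come at the transition state, 49% on average (under 40% early, over 60% late), the transition state is central; the per cent of the stretch says where it lies on the way, which is another measure.

The atoms to watch next are again H1, between C1 and C8, and H5, between O5 and N2. 98% into the stretch of the path in which the bonds change, the electronic energy at B3LYP-D3(BJ)/def2-SVP in the gas phase stands at 8.8 kcal/mol above the complex of the two partners; H1-C8 is 1.12 Å long (bond order 0.87), H5-N2 is 1.02 Å long (0.85), H1-C1 is 1.91 Å long (0.06), O5-H5 is 1.77 Å long (0.06).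

The point at 98% of that stretch is not the path's end: its energy stands 11.4 kcal/mol above the minimum at the product end of the path. Computed for the step is a reaction energy in electronic energy between the minima at the two ends of the path at B3LYP-D3(BJ)/def2-SVP in the gas phase that comes to -2.6 kcal/mol.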